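`CC[C@H:2]([CH2:6]C(F)(F)F)[O:1][C:5](SC)=[S:8]`

A: The substrate puts an ethyl group and O1 on C2. Next to it, C6 carries the trifluoromethyl group and H6. O1 is joined to C5, which also bears a methylthio group and the thiocarbonyl sulfur S8.

B: And the step as drawn?

A: It runs `CC[C@H:2]([CH2:6]C(F)(F)F)[O:1][C:5](SC)=[S:8]>>CC/[CH:2]=[CH:6]\C(F)(F)F.CS[C:5](=[O:1])[SH:8]`. As drawn, from left to right, this step is a Chugaev elimination.

B: Which bonds change?

A: H6-S8 forms while H6-C6 and C2-O1 break. C6-C2 rises to a double bond, O1-C5 rises to a double bond, and C5-S8 drops to a single bond. At the transition state the reacting atoms form a ring of six atoms.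

B: What would one expect for the barrier from the structures alone?

A: The forecaster reasoned that the cost would lie in breaking C2-O1 and H6-C6 at once. It reasoned that the trifluoromethyl group would make H6 more acidic and ease its transfer to S8. The forecaster thought the same group would destabilise positive charge near C2. The forecaster concluded that these effects would largely cancel.

B: And the energy of the whole step?

A: The forecaster argued that the thiocarbonyl would give way to a much stronger carbonyl. It expected that change to make the step release energy overall.

B: Now the calculation.

A: From here on, what follows is electronic energy at ωB97M-V/def2-TZVP on geometries from B3LYP-D3(BJ)/def2-SVP in the gas phase, with each barrier counted from the reactant at its lowest located minimum, wherever nothing else is named. The calculation finds a 45.1 kcal/mol barrier at ωB97M-V/def2-TZVP//B3LYP-D3(BJ)/def2-SVP in the gas phase, in electronic energy, above the reactant at its lowest located minimum. The blind forecast of 37.0 kcal/mol for the barrier in electronic energy above the reactant at its lowest located minimum at ωB97M-V/def2-TZVP//B3LYP-D3(BJ)/def2-SVP in the gas phase proved 8.1 kcal/mol too low.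

B: What of zero-point energy?

A: That gives a 39.9 kcal/mol barrier at ωB97M-V/def2-TZVP//B3LYP-D3(BJ)/def2-SVP in the gas phase, in electronic energy with zero-point energy, above the reactant at its lowest located minimum.

B: Enthalpy?

A: Here we have a 40.1 kcal/mol barrier at ωB97M-V/def2-TZVP//B3LYP-D3(BJ)/def2-SVP in the gas phase, in enthalpy, above the reactant at its lowest located minimum.

B: And free energy?

A: The saddle point then stands at a 39.8 kcal/mol barrier at ωB97M-V/def2-TZVP//B3LYP-D3(BJ)/def2-SVP in the gas phase, in free energy (harmonic, 1 atm), above the reactant at its lowest located minimum.

B: How do the low modes enter?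

A: Their treatment yields a 39.7 kcal/mol barrier at ωB97M-V/def2-TZVP//B3LYP-D3(BJ)/def2-SVP in the gas phase, in free energy (low modes after Grimme, 1 atm), above the reactant at its lowest located minimum.

B: What is the standard state, in a word?

A: It is the reference a free energy is quoted for: a fixed pressure for a gas or, for dissolved species, a fixed concentration.

B: Then change that reference.

A: The harmonic treatment now has a 39.8 kcal/mol barrier at ωB97M-V/def2-TZVP//B3LYP-D3(BJ)/def2-SVP in the gas phase, in free energy (harmonic, 1 M), above the reactant at its lowest located minimum. The other treatment has a 39.7 kcal/mol barrier at ωB97M-V/def2-TZVP//B3LYP-D3(BJ)/def2-SVP in the gas phase, in free energy (low modes after Grimme, 1 M), above the reactant at its lowest located minimum.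

B: Where does the step lead?

A: The path ends with a 14.9 kcal/mol reaction energy at ωB97M-V/def2-TZVP//B3LYP-D3(BJ)/def2-SVP in the gas phase, in electronic energy, between the minima at the two ends of the path. The geometry level has a 14.5 kcal/mol reaction energy at B3LYP-D3(BJ)/def2-SVP in the gas phase, in electronic energy, between the minima at the two ends of the path. The calculation also holds a 17.3 kcal/mol reaction energy at ωB97M-V/def2-TZVP//B3LYP-D3(BJ)/def2-SVP in the gas phase, in electronic energy, between the separate, relaxed molecules of the two sides. The blind forecast of -4.0 kcal/mol for the reaction energy in electronic energy between the separate, relaxed molecules of the two sides at ωB97M-V/def2-TZVP//B3LYP-D3(BJ)/def2-SVP in the gas phase proved 21.3 kcal/mol too low.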